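How high is the climb in `C[C@H:5]1[CH:6]=[C:4](C(F)F)[CH2:9][N:1]=[N:2]1>>C/[CH:5]=[CH:6]\[C:4](C(F)F)=[CH2:9].[N:1]#[N:2]`, and what does the top of it look like?

Let me begin with a blind forecast made from the structures alone: the forecaster thought that giving up dinitrogen would be strongly exothermic, because the nitrogen molecule should be exceptionally stable and the diene conjugated.

Now look at what the forecaster had in front of it. The reactant is a six-membered ring. Around that ring run C5, C6, C4, C9, N1 and N2. C5 carries a methyl group, C4 carries a difluoromethyl group, and C9 is a plain methylene. N1 and N2 are joined by a double bond, and so are C6 and C4. On the way to the right-hand side, C5-N2 and C9-N1 break and N1 and N2 leave as dinitrogen. C5-C6 rises to a double bond, C4-C9 rises to a double bond, N1-N2 rises to a triple bond, and C6-C4 drops to a single bond.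

The step drawn here, read from left to right, is a retro-Diels-Alder loss of dinitrogen from a 3,6-dihydropyridazine to a diene.

The forecaster concluded that the transition state should be early, with the carbon-nitrogen bonds only moderately stretched. The forecaster reasoned that the methyl group on C5 would stabilize partial radical or positive character at that carbon. The forecaster expected C5-N2 to stretch somewhat further than C9-N1. The forecaster argued that the large driving force would help, but that the carbon-nitrogen sigma bonds would still have to be substantially broken. From these thoughts the forecaster inferred a figure for the barrier and a length for each breaking bond.

Now for the calculation, one question at a time, and energy comes first. Barriers are counted from the reactant at its lowest located minimum; unless something else is named they are given in electronic energy, in the gas phase, at ωB97M-V/def2-TZVP//B3LYP-D3(BJ)/def2-SVP. Between the two sides the calculation finds a -31.6 kcal/mol reaction energy in electronic energy between the separate, relaxed molecules of the two sides at ωB97M-V/def2-TZVP//B3LYP-D3(BJ)/def2-SVP in the gas phase. For the step itself it gives a barrier in electronic energy above the reactant at its lowest located minimum at ωB97M-V/def2-TZVP//B3LYP-D3(BJ)/def2-SVP in the gas phase that comes to 17.6 kcal/mol. The blind forecast of 31.0 kcal/mol for the barrier in electronic energy above the reactant at its lowest located minimum at ωB97M-V/def2-TZVP//B3LYP-D3(BJ)/def2-SVP in the gas phase was 13.4 kcal/mol too high.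

Then the geometry, bond by bond. The calculation starts from a C5-N2 distance of 1.50 Å at the reactant end of the path, and the optimised saddle structure, the transition state, has a C5-N2 distance of 1.87 Å at the transition state. The forecast of 2.28 Å for C5-N2 was 0.41 Å too long.

Take the second breaking bond in the same way. Its starting point is a C9-N1 distance of 1.50 Å at the reactant end of the path, and the computed structure has a C9-N1 distance of 1.85 Å at the transition state. The forecast of 2.18 Å for C9-N1 was 0.33 Å too long.

What moves as the molecule crosses the top? The transition state has a single imaginary frequency of 534i cm-1. C5-N2 makes up 51% of the stretching of the two breaking bonds in the imaginary mode, and C9-N1 makes up 49% of the stretching of the two breaking bonds in the imaginary mode. As for the shape of the path, the path runs in one stage, and along the path C5-N2 and C9-N1 change together.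

Next we turn from distances to bonding. The charges are IAO charges and the bond orders are of Wiberg's kind, in the IAO basis, at B3LYP-D3(BJ)/def2-SVP. The carbon skeleton shows C5-C6 with a bond order of 1.27 at the transition state and C4-C9 with a bond order of 1.27. Beside them stand C6-C4 with a bond order of 1.54 and N1-N2 with a bond order of 2.38.

A glance at the nitrogen atoms comes next. N1 carries -0.10 e on N1 at the reactant end of the path and -0.06 e on N1 at the transition state. N2 carries -0.10 e on N2 at the reactant end of the path and -0.07 e on N2 at the transition state.

That leaves your question about the look of the top, and the two breaking bonds answer it. The calculation has C5-N2 with a bond order of 0.54 and C9-N1 with a bond order of 0.57. C5-N2 has covered 43% of the way to its product bond order, and C9-N1 has covered 41% of the way to its product bond order. At the transition state, C5-N2 and C9-N1 are about equally far along. The two breaking bonds have made 42% of their change in bond order on average at the transition state. The blind forecast that the transition state would be early does not hold: the transition state is central.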